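`F[CH2:7]/[CH:3]=[CH:6]\[CH:8]=[CH2:2]`

Start with what stands at the two ends of the chain. One end carbon, C7, carries a fluorine atom and two hydrogens, one of them named H7, and it is bonded to C3. The other end carbon, C2, is a methylene end, doubly bonded to C8, with two hydrogens and no other group. The reaction as drawn is `F[CH2:7]/[CH:3]=[CH:6]\[CH:8]=[CH2:2]>>F/[CH:7]=[CH:3]\[CH:6]=[CH:8]/[CH3:2]`. The step drawn here, read from left to right, is a [1,5]-sigmatropic hydrogen shift.

Reading along the chain, the reactant has five carbons in the order C7, C3, C6, C8, C2, with no branch and no ring. It is a fluorinated pentadiene: double bonds at C3-C6 and C8-C2, with the single bond C6-C8 between them, and C7 a saturated carbon attached to one end of that system. The C3-C6 double bond is drawn cis, with C7 and C8 on the same side. Fluorine is the one atom on the chain besides carbon and hydrogen, and it stands on the carbon that gives up H7.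

Six bonds change. H7-C7 breaks and H7-C2 forms, so the hydrogen passes from one end of the chain to the other. C7-C3 rises to a double bond, C6-C8 rises to a double bond, C3-C6 drops to a single bond and C8-C2 drops to a single bond. In the product, C2 is a new methyl group, and C7 now bears fluorine and one hydrogen. Both new double bonds are drawn cis.

Both barriers are electronic energies in the gas phase, counted from the reactant at its lowest located minimum, on geometries from B3LYP-D3(BJ)/def2-SVP. The barrier of this step: 36.2 kcal/mol at B3LYP/def2-SVP; 34.9 kcal/mol at B3LYP-D3(BJ)/def2-SVP; the move, -1.3 kcal/mol. Over 502 steps of the class, computed alike, that change has a median of -1.2 kcal/mol; its middle eight tenths run from -2.9 kcal/mol to +0.6 kcal/mol: this step lies inside that span. A next step of this class computed alike: its barrier at B3LYP/def2-SVP plus the class's median, give or take 1.8 kcal/mol, is what to expect at B3LYP-D3(BJ)/def2-SVP: it held in eight of ten or more of these steps. Held against this step: the sum, 35.0 kcal/mol, lies 0.1 kcal/mol from the barrier at B3LYP-D3(BJ)/def2-SVP, 34.9 kcal/mol: inside the allowance.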